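`C/[N:2]=[N+:1](\C)[N-:6]C(=O)C(F)F.Cl[C:7]#[CH:4]>>C[N:2]1[N:1](C)[N:6](C(=O)C(F)F)[CH:4]=[C:7]1Cl`

`C/[N:2]=[N+:1](\C)[N-:6]C(=O)C(F)F.C[C:7]#[CH:4]>>C[N:2]1[N:1](C)[N:6](C(=O)C(F)F)[CH:4]=[C:7]1C`

Read from left to right, both reactions drawn here are of one class: each is a 1,3-dipolar cycloaddition of an azimine to an alkyne.

One swap separates the two: the group on C7 of the alkyne is a chlorine atom in the chloro member and a methyl group in the methyl member. Everything else is shared. So the alkyne is chloroacetylene in the chloro member and propyne in the methyl member, and its other carbon, C4, bears a hydrogen in both. The partner in both is the azimine, a chain of three nitrogens: N2 bears a methyl group and is double-bonded to N1; N1 bears a methyl group and the formal positive charge; N6 bears the formal negative charge and a difluoroacetyl group. The bond changes are common to both members. Two bonds form, N2-C7 and N6-C4, joining the ends of the nitrogen chain to the two alkyne carbons. N2-N1 drops to a single bond, and C7-C4 drops to a double bond. The changed group sits directly on C7, an atom that gains a bond. Each product is a neutral five-membered ring of N1, N2, N6, C4 and C7, with three nitrogens in a row and the changed group on C7, next to N2.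

All barriers here come from one level, B3LYP-D3(BJ)/def2-SVP, in the gas phase; either member's barrier starts from the separated molecules; a gap is called only where it is larger than 1.0 kcal/mol; no structure is optimised anew for the other kind of energy: geometries and harmonic frequencies are those of B3LYP-D3(BJ)/def2-SVP; a zero-point-corrected energy holds the electronic energy and the zero-point energy of the harmonic vibrations.

The chloro member's barrier stands at 5.6 kcal/mol and the methyl member's at 7.6 kcal/mol in electronic energy; the gap is 2.0 kcal/mol, and the lower barrier is the chloro member's.

For the chloro member the barrier in the zero-point-corrected energy is 6.3 kcal/mol, for the methyl member it is 8.8 kcal/mol: the two lie 2.5 kcal/mol apart, and the chloro member has the lower barrier.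

The change from electronic energy to the zero-point-corrected energy moves the chloro member's barrier by +0.7 kcal/mol and the methyl member's by +1.2 kcal/mol; the gap between the two, counted as the methyl member's barrier less the chloro member's, changes from +2.0 kcal/mol to +2.5 kcal/mol, by 0.5 kcal/mol.

Taking the counted pairs of the class together, 532 pairs of 359 reactions, the sizes of the moves have these medians: 0.9 kcal/mol for a barrier, 0.2 kcal/mol for a gap; for eight of ten gaps the move is 0.3 kcal/mol or less; 355 of the pairs have a gap that is called in electronic energy: in the zero-point-corrected energy the order is kept in 342 of these, turned round in none and too close to call in 13; this pair is one of those counted.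

If a further pair of this class is in question, the gap in electronic energy carries over to the zero-point-corrected energy as it is, within 0.3 kcal/mol in eight cases of ten; a barrier by itself moves by 0.9 kcal/mol in the median, at least twice as far as a gap (0.2 kcal/mol); what is counted is how the change of the kind of energy carries through a pair, not the error of the harmonic treatment.

With 0.5 kcal/mol, the move of this pair's gap lies beyond the 0.3 kcal/mol that eight of ten keep; the chloro member has the lower barrier in electronic energy and in the zero-point-corrected energy alike: the order holds.

How often such an estimate holds was counted on some computed cases of the class; for further cases it may hold less often.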